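The forecaster's first thought on this drawing was that the step should go easily. I write the drawing down: `CCC(=O)/[CH:8]=[CH:7]/[CH2:3][Se@:2](C)=[O:9]>>CCC(=O)[C@@H:8]([CH:7]=[CH2:3])[O:9][Se:2]C`.

The step drawn here, read from left to right, is a [2,3]-sigmatropic rearrangement of an allylic sulfoxide or selenoxide (the Mislow-Evans type).

I read it atom by atom and commit to each line. Se2 carries a methyl group, O9 and C3. C3 is a methylene joined to C7, and C7 is double bonded to C8. C8 carries the carbonyl group of an ethyl ketone. On the right, O9 sits between C8 and Se2, and the double bond stands between C7 and C3. So C8-O9 forms. C3-Se2 breaks. C8-C7 drops to a single bond. C7-C3 rises to a double bond. Se2-O9 drops to a single bond. O9 stays on Se2 throughout. The reacting atoms C8, C7, C3, Se2 and O9 form a ring of five atoms at the transition state. That transition state is s-cis: the non-reacting carbonyl group on C8 has its oxygen on the same side of its bond to C8 as the double bond C8-C7.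

Now the forecaster's line of thought, step by step. The forecaster reasoned that the selenium-oxygen double bond would be weak. It reasoned that C3-Se2 should stretch easily. The forecaster expected a markedly exothermic step, with a carbon-oxygen bond to gain. The forecaster judged that the ketone would pull electron density from the double bond and make the attack of oxygen at C8 cost something. The barrier should then sit a little above that of the bare allylic case. The forecaster concluded that an exothermic step of this kind should have an early transition state. It pictured C3-Se2 as stretched but unbroken. It guessed a length for C8-O9 too.

I turn to the calculation and take the height first. Energies are given in electronic energy at ωB97X-D/def2-TZVP//B3LYP-D3(BJ)/def2-SVP in the gas phase, unless something else is named, and a barrier is counted from the reactant at its lowest located minimum. The climb comes out as a 20.0 kcal/mol barrier in electronic energy above the reactant at its lowest located minimum at ωB97X-D/def2-TZVP//B3LYP-D3(BJ)/def2-SVP in the gas phase. The blind forecast of 16.0 kcal/mol for the barrier in electronic energy above the reactant at its lowest located minimum at ωB97X-D/def2-TZVP//B3LYP-D3(BJ)/def2-SVP in the gas phase was 4.0 kcal/mol too low.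

Next I take the new bond. Its end point is C8-O9 measuring 1.43 Å at the product end of the path. At the saddle point I find C8-O9 measuring 2.12 Å at the transition state. On that distance, the forecast of 2.05 Å for C8-O9 was 0.07 Å too short, which counts as a hit.

Then the bond that breaks. Its starting point is C3-Se2 measuring 2.04 Å at the reactant end of the path. The optimised saddle point has C3-Se2 measuring 2.63 Å at the transition state. The forecast of 2.35 Å for C3-Se2 was 0.28 Å too short.

Lengths are done, so I move to the electrons. By bond order is meant the Wiberg bond order in the IAO basis, by charge the IAO charge, at B3LYP-D3(BJ)/def2-SVP. The saddle point carries C8-O9 with a bond order of 0.32 at the transition state and C3-Se2 with a bond order of 0.34. Around the ring I also read C7-C3 with a bond order of 1.50, C8-C7 with a bond order of 1.42 and Se2-O9 with a bond order of 1.17.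

I check the two atoms of the selenium-oxygen bond. For selenium I set Se2 with a charge of 1.09 e at the reactant end of the path beside Se2 with a charge of 0.74 e at the transition state. For oxygen I set O9 with a charge of -0.86 e at the reactant end of the path beside O9 with a charge of -0.71 e at the transition state.

How far has each bond come? C8-O9 stands at 32% of its change in bond order, and C3-Se2 stands at 58% of its change in bond order. At the transition state, C3-Se2 is further along than C8-O9. The two forming and breaking bonds have made 45% of their change in bond order on average at the transition state. The blind forecast that the transition state would be early does not hold: the saddle point is central.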